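What sits on and next to the reacting atoms can be read from the reaction as drawn: `[BH3-:8][NH3+:1].C[C:5](c1ncco1)=[O:4]>>[BH2:8][NH2:1].C[C@H:5](c1ncco1)[OH:4]`. As drawn, from left to right, this step is a transfer of two hydrogens from an amine borane to a carbonyl group.

One reactant, `[BH3-:8][NH3+:1]`, is ammonia borane, in which boron atom B8 is bonded directly to nitrogen atom N1. B8 carries three hydrogens, and H8 is the one among them that moves. N1 also carries three hydrogens, and H1 is the one among them that moves. Apart from these hydrogens, each of the two atoms has only the other as a neighbour. The drawing places a formal negative charge on B8 and a formal positive charge on N1.

The other reactant, `C[C:5](=[O:4])c1ncco1`, is a ketone. Its carbonyl carbon C5 is double-bonded to oxygen atom O4 and also bears a methyl group and an oxazole ring. O4 has no other neighbour. The oxazole is a five-membered ring of one oxygen, one nitrogen and three carbons. The ring carbon attached to C5 stands between the ring oxygen and the ring nitrogen, and these two ring atoms therefore lie two bonds away from C5.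

Across the arrow, two bonds form and two break. H8 moves from B8 to C5: B8-H8 breaks and H8-C5 forms. H1 moves from N1 to O4: H1-N1 breaks and H1-O4 forms. Each hydrogen thus crosses from one reactant to the other, the one on boron going to carbon and the one on nitrogen going to oxygen. C5-O4 drops to a single bond.

The products are `[BH2:8][NH2:1]`, in which B8 and N1 each retain two hydrogens, and `C[C@@H:5]([OH:4])c1ncco1`, a secondary alcohol. In the alcohol, C5 bears the former H8, the hydroxyl oxygen O4, the methyl group and the oxazole ring, and it is drawn with one defined configuration. The methyl group and the ring stand on C5 on both sides of the arrow. The drawings leave open how far the four forming and breaking bonds have come at the saddle point, and a path followed from that point down to both ends supplies the measure.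

How far a bond has come means the share that it has made of its change in Wiberg bond order between the path's two ends; energies are electronic, at B3LYP-D3(BJ)/def2-SVP, in the gas phase, counted from the complex of the two partners. The step has a barrier of 14.8 kcal/mol and a reaction energy of -12.5 kcal/mol. At the saddle point H1-O4 measures 1.30 Å (bond order 0.34), H8-C5 measures 1.41 Å (bond order 0.40), H1-N1 measures 1.18 Å (bond order 0.55) and B8-H8 measures 1.37 Å (bond order 0.51). 41%: so far, on the mean, the four forming and breaking bonds have come at the saddle point; over 97 steps of the class, computed alike, the median is 38%, and the middle eight tenths run from 35% to 41%: this step lies at the upper edge of that span. These steps split at their median reaction energy, -15.3 kcal/mol: the more downhill half has its saddle points at a median of 38%, the other half at 39%: in this class the two halves do not part clearly; this step is of the less downhill half. Three classes, computed alike and ordered by their median reaction energies, each with that median and, behind it, the median of how far the bonds have come at its saddle points: 223 steps of the kind a 1,3-dipolar cycloaddition of a nitrone to an alkyne: -43.3 kcal/mol, 31%; this step's own class, 97 steps: -15.3 kcal/mol, 38%; 128 steps of the kind a loss of dihydrogen from a five-membered ring (a 1,4-elimination across the ring): +10.1 kcal/mol, 47%.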